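Notes to self, starting with the drawn structures: `C(C1=C(c2ccccc2)OC(N)=C([C:2]#[CH:3])[C@H]1c1ccc(s1)Cl)(OCC)=O.[N-:5]=[N+:6]=[N:7]C1CCCCC1>>Clc1sc(cc1)[C@H]1C(=C(OC(N)=C1[c:2]1[n:7]([n:6][n:5][cH:3]1)C1CCCCC1)c1ccccc1)C(=O)OCC`.

Reading the left side: the substrate has a six-membered ring with one oxygen in it. Around that ring sit an ethyl ester, a phenyl group, an amino group and a chlorothienyl group. C2 is attached to the ring carbon between the amino-bearing carbon and the ring carbon that bears the chlorothienyl group. C3 is the terminal alkyne carbon and carries a hydrogen. In the azide, N7 carries the cyclohexyl group, N6 is the central nitrogen and N5 is the terminal one.

Reading across the arrow: two bonds form, C3-N5 and C2-N7. In the product, a new five-membered ring hangs on the oxygen ring, and the cyclohexyl group sits on one of its nitrogens.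

The drawing shows a cycloaddition of an azide to a terminal alkyne that gives the 1,5-triazole.

Now the forecast, made before any calculation was looked at. The forecaster was given the structures, the bonds that change, the method and the questions, but no number. The forecaster reasoned that both partners must bend strongly and that the azide must lose its linearity. It expected the amino group to make the alkyne a poorer partner for the azide. It thought the barrier should stay at or above that of a plain alkyne. The forecaster thought that bringing the cyclohexyl group on N7 towards C2 would add to the cost. It expected attraction between the two partners on the reactant side to add further height. From these reasons it guessed one figure for the barrier.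

For the transition state, the forecaster expected the two forming bonds to differ in length. It reasoned that the surroundings of C2 and the cyclohexyl group on N7 should keep C2-N7 long, and that C3-N5 at the open end should form more readily. It guessed one length for each bond.

Now the calculation, energies first.

Both energies and geometries were taken from a neural network potential named OrbMol v2. The potential imitates ωB97M-V with def2-TZVPD. A small network taught on like steps at the potential's target DFT level corrected both geometries and energies. For these notes, values are gas-phase electronic energy, measured from the two partners' complex.

The calculation gives a 26.6 kcal/mol barrier. The blind guess of 27.0 kcal/mol for the barrier was 0.4 kcal/mol too high. A single arrangement and conformer of the partners was followed, and a lower one is not ruled out.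

The step as a whole comes with a reaction energy of -63.4 kcal/mol, from the first minimum to the last. The new bonds in the product show a C3-N5 distance of 1.35 Å at the product end of the path and a C2-N7 distance of 1.36 Å at the path's product end.

Next, the saddle point itself, with one definition to keep in mind. Wiberg bond orders and charges come from GFN2-xTB.

For the two forming bonds, the saddle point shows a C3-N5 bond order of 0.37 in the transition structure and a C2-N7 bond order of 0.20. The alkyne unit there has a C3-C2 bond order of 2.46. The azide unit has an N7-N6 bond order of 1.49 and an N6-N5 bond order of 1.97.

Then the geometry. The computed structure has C3-N5 of length 1.99 Å at the transition state; the guess of 2.03 Å for C3-N5 lay 0.04 Å too long. The other contact comes out as a C2-N7 distance of 2.28 Å in the transition structure. The guess of 2.29 Å for C2-N7 proved 0.01 Å too long.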